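Read as drawn, the two reactants carry their substituents directly on the reacting atoms. In `O=[C:6]=[CH:3]Cl` the carbon C3 bears a chlorine and a hydrogen, while its neighbour C6 is the central carbon of the cumulated unit and is doubly bonded to oxygen. In `CCO[CH:7]=[CH2:8]` the ethoxy oxygen sits on C7, and C8 is an unsubstituted methylene end. The product `CCO[C@@H:7]1[C:6](=O)[C@@H:3](Cl)[CH2:8]1` is a four-membered carbon ring with the carbonyl carbon C6 placed between the ethoxy-bearing C7 and the chlorine-bearing C3, and with C8 closing the ring on the opposite side. Two bonds are made: C3-C8 forms and C6-C7 forms. In the same step C3-C6 drops to a single bond, and C7-C8 drops to a single bond. The carbonyl group of C6 is drawn unchanged on both sides.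

The structures settle which bonds change; they are silent on the energy. How high does the saddle point lie above the two free molecules, and how much energy is set free when the ring closes? A convention is needed at this point: what follows is electronic energy at B3LYP-D3(BJ)/def2-SVP in the gas phase wherever nothing else is named, with each barrier counted from the separated molecules. The saddle point and the minima on both sides were optimised at that level, and every other level discussed below is a single point on those geometries.

At the geometry's own level the calculation finds a barrier in electronic energy above the separated molecules at B3LYP-D3(BJ)/def2-SVP in the gas phase that comes to 16.3 kcal/mol. Ring closure is accompanied by a reaction energy of -28.8 kcal/mol in electronic energy between the separate, relaxed molecules of the two sides at B3LYP-D3(BJ)/def2-SVP in the gas phase.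

What does the dispersion term contribute to this number? With the term left out, the same saddle point shows a barrier in electronic energy above the separated molecules at B3LYP/def2-SVP//B3LYP-D3(BJ)/def2-SVP in the gas phase that comes to 22.8 kcal/mol. Stated as a difference, at B3LYP-D3(BJ)/def2-SVP, in electronic energy, the D3(BJ) dispersion term lowers the barrier, counted from the separated molecules, by 6.5 kcal/mol.

What follows when the term is kept and the basis set is exchanged? The single points then yield a barrier in electronic energy above the separated molecules at B3LYP-D3(BJ)/def2-TZVP//B3LYP-D3(BJ)/def2-SVP in the gas phase that comes to 19.4 kcal/mol, beside a reaction energy of -22.2 kcal/mol in electronic energy between the separate, relaxed molecules of the two sides at B3LYP-D3(BJ)/def2-TZVP//B3LYP-D3(BJ)/def2-SVP in the gas phase. For the barrier, going from B3LYP-D3(BJ)/def2-SVP to B3LYP-D3(BJ)/def2-TZVP//B3LYP-D3(BJ)/def2-SVP, in electronic energy in the gas phase, raises the barrier, counted from the separated molecules, by 3.1 kcal/mol.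

A second hybrid with the same dispersion term and the original basis set comes next: going from B3LYP-D3(BJ)/def2-SVP to PBE0-D3(BJ)/def2-SVP//B3LYP-D3(BJ)/def2-SVP, in electronic energy in the gas phase, lowers the barrier, counted from the separated molecules, by 3.4 kcal/mol. The accompanying value for ring closure is a reaction energy of -36.7 kcal/mol in electronic energy between the separate, relaxed molecules of the two sides at PBE0-D3(BJ)/def2-SVP//B3LYP-D3(BJ)/def2-SVP in the gas phase.

Two further levels remain, which share a functional and differ in basis set. One of them returns a barrier in electronic energy above the separated molecules at M06-2X/6-31G(d)//B3LYP-D3(BJ)/def2-SVP in the gas phase that comes to 17.6 kcal/mol, and going from B3LYP-D3(BJ)/def2-SVP to M06-2X/6-31G(d)//B3LYP-D3(BJ)/def2-SVP, in electronic energy in the gas phase, raises the barrier, counted from the separated molecules, by 1.3 kcal/mol. For the other, going from B3LYP-D3(BJ)/def2-SVP to M06-2X/def2-TZVP//B3LYP-D3(BJ)/def2-SVP, in electronic energy in the gas phase, raises the barrier, counted from the separated molecules, by 5.2 kcal/mol.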